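`CC1(C)[CH2:9][N@@H+:6]1/[N:5]=[C:3](\[O-])O`

A: Start with the bonds. C9-H6 forms, while N6-H6 breaks and C9-N6 breaks. The reactant is `CC1(C)[CH2:9][N@@H+:6]1/[N:5]=[C:3](\[O-])O`, the product `CC(C)([CH3:9])/[N:6]=[N:5]/[C:3](=O)O`.

B: Read that off the drawing for me.

A: N6 is the charged ring nitrogen and carries H6. C9 is the ring methylene next to it. H6 passes from N6 to C9, and the ring opens at C9-N6. C9 ends as a methyl carbon of a tert-butyl group.

B: And outside the ring?

A: N6-N5 rises to a double bond, as does the bond from C3 to the negatively charged oxygen, and C3-N5 drops to a single bond. The formal charges of the reactant are gone in the product.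

B: What do the reacting atoms look like at the saddle point?

A: Three of the five named atoms form a ring there, and a bond that changes lies outside that ring.

B: Where do the geometries come from?

A: The saddle point and the minima on both sides were optimised at B3LYP-D3(BJ)/def2-SVP. The other levels are single points on those structures.

B: Then fix the convention.

A: Here it is: barriers are counted from the minimum at the reactant end of the path; unless something else is named they are given in electronic energy, in the gas phase, at B3LYP-D3(BJ)/def2-SVP.

B: What does the dispersion term do to the climb?

A: In the calculation, at B3LYP-D3(BJ)/def2-SVP, in electronic energy, the D3(BJ) dispersion term moves the barrier, counted from the minimum at the reactant end of the path, by 0.0 kcal/mol, which counts as about the same.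

B: And what does the change to the other level bring?

A: For this saddle point, going from B3LYP-D3(BJ)/def2-SVP to M06-2X/def2-TZVP//B3LYP-D3(BJ)/def2-SVP, in electronic energy in the gas phase, raises the barrier, counted from the minimum at the reactant end of the path, by 9.0 kcal/mol.

B: How high is the barrier itself at each level?

A: As computed, the barrier in electronic energy above the minimum at the reactant end of the path in the gas phase, always with the saddle point and the minima on both sides as optimised at B3LYP-D3(BJ)/def2-SVP, comes to 29.7 kcal/mol at B3LYP-D3(BJ)/def2-SVP, 29.7 kcal/mol at B3LYP/def2-SVP and 38.6 kcal/mol at M06-2X/def2-TZVP.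

B: What of the reaction energies, in the same order of levels?

A: The geometry's own level yields a -19.7 kcal/mol reaction energy in electronic energy between the minima at the two ends of the path at B3LYP-D3(BJ)/def2-SVP in the gas phase.

B: Next.

A: Then comes a -20.1 kcal/mol reaction energy in electronic energy between the minima at the two ends of the path at B3LYP/def2-SVP//B3LYP-D3(BJ)/def2-SVP in the gas phase.

B: And the third?

A: The third value is a -16.6 kcal/mol reaction energy in electronic energy between the minima at the two ends of the path at M06-2X/def2-TZVP//B3LYP-D3(BJ)/def2-SVP in the gas phase.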